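On seeing the open ether beside the three-membered ring, the forecaster reasoned that a closure of this kind should cost a great deal of energy. The forecaster argued that one carbon-hydrogen bond would have to be given up while the linear alkyne would have to bend into a small ring. From these two demands it expected a high barrier and committed to a value for it.

The forecaster thought that the amino group on the saturated carbon would stabilise positive charge there. It reasoned that the hydrogen could therefore depart in a hydride-like manner toward the alkyne. The forecaster assumed that the ring with its exocyclic double bond would lie above the open ether in energy. From that assumption it inferred that the transition state would look like the product, and it committed to a late transition state. Two lengths were expected to go with this view. The forecaster pictured the new carbon-carbon contact as already short at the saddle point. The forecaster pictured the breaking carbon-hydrogen bond as stretched there, and it guessed a length for each of the two.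

The structures themselves can be read as follows. The reactant is `N[CH2:1]O[C:5]#[CH:2]`, in which C1 carries the amino group, the hydrogen H1 and the ether oxygen. That oxygen is bonded to C5, and C5 is joined to the terminal carbon C2 by a triple bond. The product is `N[CH:1]1O[C:5]1=[CH2:2]`, a ring of three atoms made of C1, the oxygen and C5, with C2 outside the ring. Between the two pictures C1-C5 forms, C1-H1 breaks and C2-H1 forms. The drawn triple bond of the reactant is a double bond in the product. The reacting atoms C1, C5, C2 and H1 form a ring of four atoms at the transition state.

The energies are electronic energies at B3LYP-D3/TZVP in the gas phase, each side as the set optimised it: the energies and the saddle point come from the RGD1 data set, which assigned the saddle point to this reaction with a trained classifier and reports no path followed from it at a DFT level. Ours are the bond orders (Wiberg, IAO basis) and the IAO charges, at B3LYP-D3(BJ)/def2-SVP on the set's geometries.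

The geometry of the saddle point comes next, and the calculation gives 1.32 Å for C2-H1 and 2.28 Å for C1-C5 and 1.53 Å for C1-H1 at the transition state. The bond orders describe the same picture: the calculation gives a C2-H1 bond order of 0.52, a C1-H1 bond order of 0.40 and a C1-C5 bond order of 0.23. For the former triple bond it gives a C5-C2 bond order of 2.16. Each bond order can be set against its values in the reactant and in the product. On the hydrogen transfer: C1-H1 has made 58% of its change in bond order at the transition state, and C2-H1 has made 55% of its change in bond order. On the ring closure: C1-C5 has made 22% of its change in bond order. On the two bonds to hydrogen: at the transition state, C1-H1 and C2-H1 are about equally far along. On the ring bond and the breaking bond: at the transition state, C1-C5 is less advanced than C1-H1. Over the whole set, the three forming and breaking bonds have made 45% of their change in bond order on average at the transition state, and the calculation gives a synchronicity of 0.75 at the transition state.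

The charges bear on the question of how the hydrogen is carried. The calculation gives H1 with a charge of 0.08 e at the transition state and C1 with a charge of 0.08 e. On the two alkyne carbons it gives C5 with a charge of 0.01 e and C2 with a charge of -0.35 e.

With the geometry described, the energies can be placed. The calculation gives a barrier above the reactant that comes to 57.1 kcal/mol. For the step as a whole it gives a reaction energy of -12.8 kcal/mol. For the back reaction it gives a 69.9 kcal/mol reverse barrier above the product. At this level the ring lies below the open ether in energy, so the forecaster's assumption that it would lie above does not hold.

The verdicts can now be taken item by item. On the height of the saddle point: the blind forecast of 55.0 kcal/mol for the barrier was 2.1 kcal/mol too low. On the ring-closing contact: the blind forecast of 1.85 Å for C1-C5 at the transition state was 0.43 Å too short. On the bond from C1 to the hydrogen: the forecast of 1.35 Å for C1-H1 was 0.18 Å too short. On the position of the saddle point: the blind forecast that the transition state would be late does not hold: the transition state is central.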